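The forecaster thought of a retro hetero Diels-Alder reaction the moment it saw this bridged azo compound. I start from the same drawing: `CC(C)C[C@@H]1C[C@@H:1]2[CH:4]=[N:2][C@H:9]1[N:3]=[N:8]2`. Two bridgeheads, C1 and C9, hold the cage. Three bridges join them. One bridge is the azo pair, N8 on C1 and N3 on C9, doubly bonded to each other. Another is the imine pair, C4 on C1 and N2 on C9, also doubly bonded. The third is a methylene on C1 and then the carbon with the isobutyl group, which sits on C9. Any two bridges close a six-membered ring.

I commit to the bond changes next. C1-N8 breaks. N3-C9 breaks. C1-C4 rises to a double bond. C9-N2 rises to a double bond. N2-C4 drops to a single bond. N8-N3 ends as the triple bond of dinitrogen. The cage opens to one six-membered ring, and the products are `CC(C)C[C@H]1C=NC=CC1` and `N#N`.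

Now I walk through the forecast, one guess at a time. The forecaster judged the two breaking bonds to be unequal. It reasoned that C9 was bonded to the imine nitrogen N2. It reasoned that the lone pair on N2 could help push out N3. It expected N3-C9 to be the more advanced bond and somewhat longer at the transition state. The forecaster reasoned that C1 was an ordinary saturated carbon beside C4 and that C1-N8 would lag slightly. It reasoned that a retro-cycloaddition transition state would have its breaking bonds at a length between a full bond and complete separation. It guessed one length for each bond from that picture.

The look of the transition state came next. The forecaster pictured both bonds partly broken, with the nitrogen-nitrogen bond partway to triple and the new double bonds partly formed. It concluded that the transition state would be central, roughly midway along the path.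

The energy came last. The forecaster mistakenly reasoned that cyclic azo compounds of this bridged type would need fairly hot conditions to lose dinitrogen, when in fact those with a double bond in a second bridge lose it very easily. It guessed its barrier from that mistaken premise.

Now the calculation. I begin with the two bonds as they stand. The optimised structure has C1-N8 at 1.51 Å at the reactant end of the path and N3-C9 at 1.51 Å.

I move to the saddle point. There the calculation has C1-N8 at 1.87 Å at the transition state, and the forecast of 2.15 Å for C1-N8 was 0.28 Å too long. I take the other bond now: the computed value is N3-C9 at 1.79 Å, and the forecast of 2.25 Å for N3-C9 was 0.46 Å too long. Side by side, C1-N8 at the transition state, 1.87 Å, is longer than N3-C9, 1.79 Å. The forecast that N3-C9 would be the longer bond does not hold.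

Distances are settled. I want bond orders now. Charges are IAO charges and bond orders are Wiberg bond orders in the IAO basis, at B3LYP-D3(BJ)/def2-SVP. For the two breaking bonds, the bond order of C1-N8 at the transition state, 0.55, and that of N3-C9, 0.59, are about the same. Taken one at a time, C1-N8 has covered 41% of the way to its product bond order at the transition state, and N3-C9 has covered 37% of the way to its product bond order. At the transition state, C1-N8 and N3-C9 are about equally far along. On average the two breaking bonds stand at 39% of their change in bond order at the transition state. The blind forecast that the transition state would be central does not hold: this is an early transition state.

I still owe the other bonds of the cycle. The computed saddle point carries a C1-C4 bond order of 1.26 at the transition state and a C9-N2 bond order of 1.27. Beside them stand an N8-N3 bond order of 2.34 and an N2-C4 bond order of 1.57. Along the path the bonds change in one stage, and the calculation reports a synchronicity of 0.94 at the transition state.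

Charges now, atom by atom. On the azo pair the calculation has -0.10 e on N8 at the reactant end of the path and -0.06 e on N8 at the transition state. Its partner carries -0.11 e on N3 at the reactant end of the path and -0.07 e on N3 at the transition state. The bridgeheads remain. One has -0.08 e on C1 at the reactant end of the path and -0.10 e on C1 at the transition state. The other has 0.04 e on C9 at the reactant end of the path and 0.05 e on C9 at the transition state.

Only the energy is left. Unless something else is named, an energy here is an electronic energy at ωB97X-D/def2-TZVP on geometries from B3LYP-D3(BJ)/def2-SVP in the gas phase, and a barrier is counted from the minimum at the reactant end of the path. For the whole step the calculation arrives at a reaction energy of -34.1 kcal/mol in electronic energy between the minima at the two ends of the path at ωB97X-D/def2-TZVP//B3LYP-D3(BJ)/def2-SVP in the gas phase. The climb to the saddle point comes out as an 11.7 kcal/mol barrier in electronic energy above the minimum at the reactant end of the path at ωB97X-D/def2-TZVP//B3LYP-D3(BJ)/def2-SVP in the gas phase. The blind forecast of 37.0 kcal/mol for the barrier in electronic energy above the minimum at the reactant end of the path at ωB97X-D/def2-TZVP//B3LYP-D3(BJ)/def2-SVP in the gas phase was 25.3 kcal/mol too high.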